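Question: how far along its path does the saddle point of `N#CC[C:6]1=[CH:8][CH2:5][CH2:1]1>>N#CC[C:6]([CH:8]=[CH2:5])=[CH2:1]` lie, and where does that place this step among its like?

Answer: of the two alkene carbons of the reactant, C6 carries the one substituent found on the reacting atoms, a cyanomethyl group, which is a methylene linking C6 to a cyano group. The other alkene carbon, C8, carries a hydrogen. C5 and C1 are both methylene carbons with two hydrogens each. C1 is bonded to C6, so it stands next to the carbon with the cyanomethyl group; C5 is bonded to C8, so it stands next to the alkene carbon with the hydrogen. The cyano group itself sits one carbon away from C6, on the methylene of the side chain, and none of the reacting atoms carries it directly.

The reactant `N#CCC1=CCC1` is a carbon ring of four atoms with one double bond in it and one side chain. The product `C=CC(=C)CC#N` has no ring: it is an open diene, with two carbon-carbon double bonds joined by a single bond, and it keeps the cyanomethyl side chain on an inner carbon of the diene.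

As drawn, from left to right, this step is an electrocyclic ring opening of a cyclobutene.

Going round the ring of the reactant, the atoms run C6, C8, C5, C1 and back to C6. The single bond between the two methylene carbons, C5-C1, breaks. The step forms no bond between atoms that were unbonded in the reactant; the other three ring bonds stay and change their order. C5-C8 rises to a double bond. C6-C1 rises to a double bond. C8-C6 drops to a single bond. Read along the chain of the product, the four carbons run C1, C6, C8, C5, with a double bond, a single bond and a double bond between them. C1 and C5 are now the two methylene ends of the diene, each still with its two hydrogens. C8 keeps its hydrogen, and C6 keeps its cyanomethyl group, whose bonds stay as drawn.

A bond's progress is the share made of its change in Wiberg bond order from end to end of the path; the energies, electronic, in the gas phase, at B3LYP-D3(BJ)/def2-SVP, count from the minimum at the reactant end of the path. 36.5 kcal/mol up to the saddle point, -7.1 kcal/mol from end to end of the path. The saddle point has C5-C1 at 2.16 Å (bond order 0.62). There the breaking bond has come 41% of its way; in its class, 210 steps computed alike, the median is 45% and eight of ten lie between 41% and 49%: this step lies at the lower edge of that span, within a point of its end. These steps split at their median reaction energy, -9.5 kcal/mol: the more downhill half has its saddle points at a median of 46%, the other half at 43%: 3 points apart, the more downhill half the further along, but step by step no tie bears it out (a correlation of +0.08 between reaction energy and progress): in this class the two halves do not part clearly; this step is of the less downhill half. Beside two other classes computed alike, from the most downhill on, each with its median reaction energy and the median of how far the bonds have come at its saddle points: an allylboration of an aldehyde, 67 steps: -36.4 kcal/mol, 38%; a transfer of two hydrogens from an amine borane to an imine, 36 steps: -19.1 kcal/mol, 38%; this step's class, 210 steps: -9.5 kcal/mol, 45%. A next step of this step's class has 4 points to allow for around the class's median: eight of ten or more of its steps keep within that.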